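The two reactants are `[CH:5]#[N+:7][O-:2]` and `CC(=O)/[CH:1]=[CH:6]/[N:8](C)C`. In the three-atom partner C5 carries one hydrogen and is drawn with a triple bond to N7, which bears a formal positive charge; O2, bonded to N7, bears the formal negative charge. In the other partner the double bond C6-C1 has a different group at each end. C1 is attached to the carbonyl carbon of an acetyl group. C6 is attached to N8 of a dimethylamino group. The two groups stand on opposite sides of the double bond, as the drawing marks.

The product is `CC(=O)[C@@H:1]1[O:2][N:7]=[CH:5][C@H:6]1[N:8](C)C`. Its ring has five members, namely C1, O2, N7, C5 and C6. Two bonds form: C5-C6 is a new bond from the carbon end of the three-atom partner to the carbon that bears the amino group, and O2-C1 is a new bond from the oxygen end to the carbon that bears the acetyl group. In the drawing C5-N7 goes from triple to double, and C6-C1 drops to a single bond. N8 stays outside the ring, attached to C6, and the acetyl group stays outside it on C1. Both C1 and C6 become stereocentres in the product.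

The drawn structures leave several things open. Do the two new bonds change at one pace along the path, or one after the other? Where on the path does the transition state lie? How high is the barrier, and where does the energy stand when the ring is about to be complete?

Two conventions are needed to follow the path. For the bonds, bond orders are Wiberg bond orders in the IAO basis. For the energies, what follows is electronic energy at B3LYP-D3(BJ)/def2-SVP in the gas phase wherever nothing else is named, with each barrier counted from the complex of the two partners.

The top of the path comes next in the reasoning. For its position, the transition state comes at 36% of the stretch of the path in which the bonds change. The calculation finds a barrier of 26.7 kcal/mol in electronic energy above the complex of the two partners at B3LYP-D3(BJ)/def2-SVP in the gas phase. A single-point energy on the same geometry yields a barrier of 28.7 kcal/mol in electronic energy above the complex of the two partners at ωB97M-V/def2-TZVP//B3LYP-D3(BJ)/def2-SVP in the gas phase.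

Beyond the top, the things to look at are the two contacts that close the ring, one at the carbon end and one at the oxygen end of the three-atom partner. In the middle of the stretch, at 50% of the stretch of the path in which the bonds change the electronic energy at B3LYP-D3(BJ)/def2-SVP in the gas phase is 23.2 kcal/mol above the complex of the two partners, with C5-C6 at 1.85 Å (bond order 0.63), O2-C1 at 2.21 Å (0.38).

What remains is the closing of the ring on both sides, again read from the two lengths and the two bond orders. Close to the product end, at 96% of that stretch the energy is -5.0 kcal/mol, with C5-C6 at 1.54 Å (bond order 0.95), O2-C1 at 1.64 Å (0.81).

As for the sequence of the two new bonds, along the path C5-C6 changes before O2-C1.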